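`FC(F)[C:8]#[N+:1][S-:7].C[C:6](C)=[N:9]C(F)(F)F`

Bonds to make: C8-C6 and S7-N9, in `FC(F)[C:8]#[N+:1][S-:7].C[C:6](C)=[N:9]C(F)(F)F>>C[C:6]1(C)[C:8](C(F)F)=[N:1][S:7][N:9]1C(F)(F)F`. No drawn bond breaks outright. C6-N9 drops to a single bond, and C8-N1 goes from the triple bond on the left to the double bond on the right. On the left, N1 carries a formal plus charge and S7 a formal minus charge. C8 bears the difluoromethyl group, C6 bears two methyl groups and N9 bears the trifluoromethyl group. The product is drawn with a five-membered ring.

The step drawn here, read from left to right, is a 1,3-dipolar cycloaddition of a nitrile sulfide to an imine. This way round is computed here as a rival to the other one; whether partners of these two kinds take it in an experiment is not said here.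

Now the question for these notes: how high is the climb to the saddle point? And what does "the barrier" mean here: which kind of energy, and counted from where? Several correct numbers belong to one and the same saddle point, so I need the convention straight. For what comes next, the level is ωB97M-V/def2-TZVP//B3LYP-D3(BJ)/def2-SVP in the gas phase and the energies are given in electronic energy, unless something else is named; a barrier is counted from the separated molecules. On that convention, the calculation gives a 13.2 kcal/mol barrier in electronic energy above the separated molecules at ωB97M-V/def2-TZVP//B3LYP-D3(BJ)/def2-SVP in the gas phase.

Now the kinds of energy, in turn. With zero-point energy included, the saddle point has a 14.6 kcal/mol barrier in electronic energy with zero-point energy above the separated molecules at ωB97M-V/def2-TZVP//B3LYP-D3(BJ)/def2-SVP in the gas phase. Enthalpy comes next, as a 13.8 kcal/mol barrier in enthalpy above the separated molecules at ωB97M-V/def2-TZVP//B3LYP-D3(BJ)/def2-SVP in the gas phase.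

Note to self: the activation quantity that enters a rate expression is the difference between the saddle point and the starting state at a stated temperature and standard state.

For this step, the computed value is a 29.6 kcal/mol barrier in free energy (harmonic, 1 atm) above the separated molecules at ωB97M-V/def2-TZVP//B3LYP-D3(BJ)/def2-SVP in the gas phase. The treatment of the low modes is a further choice, and with it the step has a 29.5 kcal/mol barrier in free energy (low modes after Grimme, 1 atm) above the separated molecules at ωB97M-V/def2-TZVP//B3LYP-D3(BJ)/def2-SVP in the gas phase. The standard state is another choice. The molar state gives a 27.7 kcal/mol barrier in free energy (harmonic, 1 M) above the separated molecules at ωB97M-V/def2-TZVP//B3LYP-D3(BJ)/def2-SVP in the gas phase. Its counterpart with the Grimme treatment is a 27.7 kcal/mol barrier in free energy (low modes after Grimme, 1 M) above the separated molecules at ωB97M-V/def2-TZVP//B3LYP-D3(BJ)/def2-SVP in the gas phase.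

All of these count from the separated molecules. What happens to the count if it starts from the complex that the two partners form, the minimum at the reactant end of the path? From there, the calculation gives a 16.8 kcal/mol barrier in electronic energy above the complex of the two partners at ωB97M-V/def2-TZVP//B3LYP-D3(BJ)/def2-SVP in the gas phase. The same zero in free energy yields a 21.8 kcal/mol barrier in free energy (harmonic, 1 atm) above the complex of the two partners at ωB97M-V/def2-TZVP//B3LYP-D3(BJ)/def2-SVP in the gas phase. With the Grimme treatment, the saddle point has a 19.8 kcal/mol barrier in free energy (low modes after Grimme, 1 atm) above the complex of the two partners at ωB97M-V/def2-TZVP//B3LYP-D3(BJ)/def2-SVP in the gas phase.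

How far apart do the two zeros lie at the level of the geometries? Counted from the complex of the two partners the barrier in electronic energy at B3LYP-D3(BJ)/def2-SVP in the gas phase is 7.5 kcal/mol higher than counted from the separated molecules. One caution: in a basis of this size each partner borrows the other's basis functions once the two are close, which lowers the complex and the transition state by a few kcal/mol against the separated molecules (basis-set superposition).

Where does the step lead once it is past the saddle point?

The step has a reaction energy of -37.9 kcal/mol in electronic energy between the minima at the two ends of the path at ωB97M-V/def2-TZVP//B3LYP-D3(BJ)/def2-SVP in the gas phase.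

The path also has a reaction energy of -25.9 kcal/mol in electronic energy between the minima at the two ends of the path at B3LYP-D3(BJ)/def2-SVP in the gas phase.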